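Which bonds have to be made and broken in `COC(=O)[C:7](/[CH:4]=[N:8]/C(C)C)=[N+:6]=[N-:9]>>COC(=O)[c:7]1[cH:4][n:8](C(C)C)[n:9][n:6]1`? Read the labels with me. C7 carries the ester group and is joined to C4 on one side and to N6 on the other. N6 bears the formal positive charge, and N9, at the end of that chain, bears the formal negative charge. C4 is joined by a double bond to N8, and N8 carries the isopropyl group. What has to be made? N8-N9 forms, and that is the one new bond; nothing breaks as drawn. The drawn product holds a five-membered ring. You can walk round it yourself: C7, C4, N8, N9, N6 and back to C7. What of C4-C7, N8-C4 and N6-N9? These three stay in place and change in bond order as they become part of the aromatic ring, and so does C7-N6. As drawn, from left to right, this step is a ring closure of an alpha-diazoimine to a 1,2,3-triazole.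

Now to the energy. You have a saddle point and the minima on both sides, all optimised at B3LYP-D3(BJ)/def2-SVP in gas phase. The other two levels are single points on those geometries. What does M06-2X/6-311+G(d,p) do to the barrier, and what does M06-2X/def2-TZVP do to it? And how high is the barrier at each level?

First, how we count: barriers are counted from the reactant at its lowest located minimum; unless something else is named they are given in electronic energy, in the gas phase, at B3LYP-D3(BJ)/def2-SVP. Take the shifts in turn, starting from the level of the geometries. In electronic energy in the gas phase, the change from B3LYP-D3(BJ)/def2-SVP to M06-2X/6-311+G(d,p)//B3LYP-D3(BJ)/def2-SVP raises the barrier, counted from the reactant at its lowest located minimum, by 4.2 kcal/mol. Now the other single-point level: in electronic energy in the gas phase, the change from B3LYP-D3(BJ)/def2-SVP to M06-2X/def2-TZVP//B3LYP-D3(BJ)/def2-SVP raises the barrier, counted from the reactant at its lowest located minimum, by 4.7 kcal/mol.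

With the shifts in hand, what are the barriers themselves? The calculation gives a barrier of 7.1 kcal/mol in electronic energy above the reactant at its lowest located minimum at B3LYP-D3(BJ)/def2-SVP in the gas phase. The first single-point level shows a barrier of 11.3 kcal/mol in electronic energy above the reactant at its lowest located minimum at M06-2X/6-311+G(d,p)//B3LYP-D3(BJ)/def2-SVP in the gas phase. The second shows a barrier of 11.8 kcal/mol in electronic energy above the reactant at its lowest located minimum at M06-2X/def2-TZVP//B3LYP-D3(BJ)/def2-SVP in the gas phase.

Now look at the far end of the step, the triazole itself. How does it stand against the open-chain reactant? For the two sides of the step, the calculation finds a reaction energy in electronic energy between the separate, relaxed molecules of the two sides at B3LYP-D3(BJ)/def2-SVP in the gas phase that comes to -18.0 kcal/mol. The first single-point level brings a reaction energy in electronic energy between the separate, relaxed molecules of the two sides at M06-2X/6-311+G(d,p)//B3LYP-D3(BJ)/def2-SVP in the gas phase that comes to -20.2 kcal/mol. The second has a reaction energy in electronic energy between the separate, relaxed molecules of the two sides at M06-2X/def2-TZVP//B3LYP-D3(BJ)/def2-SVP in the gas phase that comes to -19.8 kcal/mol.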